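Which bonds change when carbon monoxide leaves this ring? On the left of `CC[C:6]1=[C:7](C(=O)OC)[C:5](=[O:4])[C:10](=[O:8])[N:2]1C>>CC/[C:6]([C:7](C(=O)OC)=[C:5]=[O:4])=[N:2]\C.[C-:10]#[O+:8]`, N2 carries a methyl group, C6 an ethyl group and C7 the methyl ester group. As drawn, from left to right, this step is a loss of carbon monoxide from a pyrrole-2,3-dione to an imidoylketene.

The reactant is a five-membered ring of N2, C6, C7, C5 and C10, with a double bond between C6 and C7. Its two ring carbonyl groups stand side by side: C5 bears O4, and C10 bears O8. C10 is also joined to N2, and N2-C10 is the amide bond of the ring. Two bonds break, N2-C10 and C10-C5, and C10 is the atom they share. C10 leaves with O8 as carbon monoxide, where the double bond of the ring carbonyl is drawn as a triple bond. The other product is an open chain. N2-C6 rises to a double bond, and N2 has two neighbours on the right where it has three on the left. C7-C6 drops to a single bond. C5-C7 rises to a double bond, and C5, with C7 and O4 as its two neighbours, is the central carbon of the ketene.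

Every structure stays as optimised in the gas phase; a solvent model changes the energy alone; one level serves throughout, B3LYP-D3(BJ)/def2-SVP, and the energies are electronic; the zero of every barrier is the reactant at its lowest located minimum. For this step a barrier of 48.4 kcal/mol in the gas phase stands beside one of 55.2 kcal/mol in a conductor-like polarizable continuum model of acetonitrile; the shift with the change of medium is +6.8 kcal/mol. In the class as counted, 245 steps, eight of ten shifts lie from +4.0 kcal/mol to +6.0 kcal/mol, around a median of +5.1 kcal/mol; this step is one of the counted; it lies above that span. Where a further step of this class comes in, its barrier in the gas phase plus 5.1 kcal/mol stands for the one in the conductor-like model of acetonitrile, in most cases within 1.1 kcal/mol, the farthest that the span runs from its median; no error of a continuum model is in that margin, only the spread of the shift. Worked through for this step, 48.4 kcal/mol plus 5.1 kcal/mol equals 53.5 kcal/mol; computed in the conductor-like model of acetonitrile, the barrier is 55.2 kcal/mol, and that leaves 1.7 kcal/mol, outside the margin; without the 5.1 kcal/mol of the rule the gap is 6.8 kcal/mol.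

How often such an estimate holds was counted on some computed cases of the class; for further cases it may hold less often.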